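Which bonds have to be made and which broken in `CC(C)(C)[N+:5](=[CH2:1])[O-:7].CS[C:6]#[CH:4]>>CS[C:6]1=[CH:4][CH2:1][N:5](C(C)(C)C)[O:7]1`? As drawn, from left to right, this step is a 1,3-dipolar cycloaddition of a nitrone to an alkyne.

Two bonds form: C1-C4 and O7-C6. C1-N5 drops to a single bond. The triple bond C4-C6 becomes a double bond. No bond breaks outright, and every atom of the two molecules reappears in the product.

What does each molecule bring to these bonds? The nitrone `[CH2:1]=[N+:5]([O-:7])C(C)(C)C` brings a methylene end, C1, double-bonded to N5. N5 carries a tert-butyl group and a formal positive charge. O7, bonded to N5, carries the formal negative charge. The alkyne `[CH:4]#[C:6]SC` is terminal: C4 bears a hydrogen, and C6 bears a methylthio group, a sulfur atom linked to a methyl group.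

Which end of the nitrone meets which end of the alkyne? C1 bonds to C4, the carbon with the hydrogen. O7 bonds to C6, the carbon with the sulfur. The tert-butyl group stays on N5 and the methylthio group stays on C6, and neither group has a bond on the list of changes.

What shape do the reacting atoms take at the saddle point? C1, C4, C6, O7 and N5 form a ring of five atoms there.

What is new in the product `CS[C:6]1=[CH:4][CH2:1][N:5](C(C)(C)C)[O:7]1`? A five-membered ring now holds one nitrogen and one oxygen side by side. C1 is a methylene group between N5 and C4, C4 and C6 share the double bond, C6 bears both sulfur and O7, and N5 is neutral, with O7 still bonded to it.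

Geometries from B3LYP-D3(BJ)/def2-SVP; on them electronic energies in the gas phase, barriers from the separated molecules. From M06-2X/def2-TZVP to ωB97M-V/def2-TZVP this step's barrier goes from 12.3 kcal/mol to 11.4 kcal/mol: by -0.9 kcal/mol. Its class, 194 steps computed alike, has a median of -1.2 kcal/mol for that change, with eight of ten from -1.9 kcal/mol to -0.8 kcal/mol: this step lies inside that span. Add the class's median to a barrier at M06-2X/def2-TZVP: in eight of ten or more of these steps the sum lay within 0.7 kcal/mol of the barrier at ωB97M-V/def2-TZVP; on a next step of the class allow for as much. For this step the sum is 11.1 kcal/mol and the barrier at ωB97M-V/def2-TZVP 11.4 kcal/mol: 0.3 kcal/mol apart, within the allowance.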